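Take `CC(=O)[CH:2]=[N+:9]=[N-:8].CC[C:6](C)=[S:1]>>CC[C@:6]1(C)[N:8]=[N:9][C@@H:2](C(C)=O)[S:1]1` and ask which bonds have to be made: C2-S1 is one, N8-C6 the other. As drawn, from left to right, this step is a 1,3-dipolar cycloaddition of a diazo compound to a thiocarbonyl group. What does each molecule bring? The diazo compound `CC(=O)[CH:2]=[N+:9]=[N-:8]` has C2 bearing one hydrogen and an acetyl group; C2 is double-bonded to N9, which carries the formal positive charge, and N8 at the end of the chain carries the formal negative charge. The other molecule, `CC[C:6](C)=[S:1]`, is a thioketone: C6 bears a methyl group and an ethyl group and is double-bonded to S1. And what has to be broken? No atom leaves its partner here: C2-N9 drops to a single bond, and S1-C6 drops to a single bond. Where do the new bonds put the atoms? S1 now links C2 and C6, and N8 stands on C6, which gives you a five-membered ring of S1, C2, N9, N8 and C6 in `CC[C@:6]1(C)[N:8]=[N:9][C@@H:2](C(C)=O)[S:1]1`. C2 and C6 are both stereocentres in that structure as drawn, and neither formal charge remains. One level serves throughout, B3LYP-D3(BJ)/def2-SVP, and the energies are electronic; nothing was optimised in a solvent model: the gas-phase geometries are kept, and the energy in such a model is computed on them as they are; as its zero a barrier has the separated molecules. This step has a barrier of 8.2 kcal/mol in a conductor-like polarizable continuum model of acetonitrile and one of 7.5 kcal/mol in the SMD (solvation model based on density) continuum model of acetonitrile; the shift with the change of model is -0.7 kcal/mol. With 48 steps of this class counted, the barrier shifts by a median of -0.6 kcal/mol, in eight of ten steps by -0.9 kcal/mol to -0.1 kcal/mol; this step, itself counted, lies within that span. Turning to a further step of this class, to get the barrier in the SMD model of acetonitrile, take 0.6 kcal/mol off the one in the conductor-like model of acetonitrile; the margin on that is 0.5 kcal/mol (so far does the span reach from its median); what the margin covers is the shift's spread among the counted steps, not a model's error; at 0.5 kcal/mol the margin is over half of the median's 0.6 kcal/mol: the rule says which way the barrier shifts rather than how far. Carried out on this step, the rule gives 8.2 kcal/mol less 0.6 kcal/mol, that is 7.6 kcal/mol, and the calculation in the SMD model of acetonitrile has 7.5 kcal/mol; the two lie 0.1 kcal/mol apart, inside the margin; without the 0.6 kcal/mol of the rule the gap is 0.7 kcal/mol.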